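The forecaster could see the two drawn molecules, the list of bonds that change, and the method to be used; it could see no energy, no distance and no bond order from the calculation. What the drawings show is quickly told: partner A is `C[C:1](=[N+:3]=[N-:2])c1ccccc1`, which bears C1, N2 and N3, and partner B is `[CH:7]#[C:8]C#N`, which bears C7 and C8. In partner A the carbon C1 carries a methyl group and a phenyl ring and is joined to N3, which in turn is joined to the terminal nitrogen N2. In partner B the carbon C8 carries the cyano group and C7 carries a hydrogen. The whole change reads `C[C:1](c1ccccc1)=[N+:3]=[N-:2].N#C[C:8]#[CH:7]>>C[C@:1]1(c2ccccc2)[N:3]=[N:2][CH:7]=[C:8]1C#N`. Two new bonds appear in the product: C1-C8 forms and N2-C7 forms, so a five-membered ring closes in `C[C@]1(c2ccccc2)N=NC=C1C#N`.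

From these structures the forecaster reasoned that C1 would act as the nucleophilic end of partner A. It reasoned further that the cyano group would make partner B a strong taker of electron density. The forecaster concluded that this pairing should push the carbon-carbon bond along at the saddle point, while the nitrogen-carbon bond was expected to remain the longer of the two. For the barrier, the forecaster argued that the electronic pairing of the partners should keep the climb from their complex low, and it thought that the methyl and phenyl groups on C1 would add some cost. The forecaster judged that both new bonds would still be long against their final values and that the reaction would release energy, so it expected a transition state close to the reactant side.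

The calculation can now be followed item by item, geometry before energy. In it, the path has a single stage, and the reacting atoms at the saddle point form a ring of five. The optimised saddle point has a C1-C8 distance of 2.36 Å at the transition state. On this distance, the forecast of 2.25 Å for C1-C8 was 0.11 Å too short, which counts as a hit. The second new bond appears in the same structure with an N2-C7 distance of 2.12 Å. The forecast of 2.60 Å for N2-C7 was 0.48 Å too long. For reference, the finished ring shows a C1-C8 distance of 1.52 Å at the product end of the path and an N2-C7 distance of 1.42 Å.

Distances alone do not say how much bonding is present, and a convention is needed for that: by bond order is meant the Wiberg bond order in the IAO basis, by charge the IAO charge, at B3LYP-D3(BJ)/def2-SVP. On that scale, C1-C8 stands at 23% of its change in bond order at the transition state, and N2-C7 stands at 30% of its change in bond order. The bonds already present in the partners have responded as well, with a bond order of 1.28 for C1-N3, a bond order of 2.39 for C8-C7 and a bond order of 2.24 for N3-N2. The population analysis adds that partner A has given up 0.20 e of charge at the transition state. Averaging over the new bonds, on average the two forming bonds stand at 27% of their change in bond order at the transition state. As to where the saddle point lies along the path, the blind forecast that the transition state would be early holds: this is an early transition state.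

The energies come next, and their convention is fixed once: unless something else is named, an energy here is an electronic energy at ωB97M-V/def2-TZVP on geometries from B3LYP-D3(BJ)/def2-SVP in the gas phase, and a barrier is counted from the complex of the two partners. The two ends of the path are separated by a reaction energy of -50.1 kcal/mol in electronic energy between the minima at the two ends of the path at ωB97M-V/def2-TZVP//B3LYP-D3(BJ)/def2-SVP in the gas phase. A decomposition is available from the separated molecules: the 16.3 kcal/mol of electronic energy to distort partner A, the 9.9 kcal/mol of electronic energy to distort partner B and the electronic interaction energy of -20.4 kcal/mol between them add up to the barrier of 5.8 kcal/mol in electronic energy above the separated molecules at B3LYP-D3(BJ)/def2-SVP in the gas phase. Counted from the complex, the saddle point corresponds to a 14.1 kcal/mol barrier in electronic energy above the complex of the two partners at ωB97M-V/def2-TZVP//B3LYP-D3(BJ)/def2-SVP in the gas phase. Regarding that height, the blind forecast of 12.0 kcal/mol for the barrier in electronic energy above the complex of the two partners at ωB97M-V/def2-TZVP//B3LYP-D3(BJ)/def2-SVP in the gas phase was 2.1 kcal/mol too low.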